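`N[C:3](=O)[CH:8]=[C:1]=[O:2]`

Four atoms, C3, C8, C1 and O2, make up the ring in which the bonds change at the saddle point. In the reactant `N[C:3](=O)[CH:8]=[C:1]=[O:2]` the carbamoyl carbon C3 hangs on C8, the end carbon of a ketene unit whose chain continues through C1 to the terminal oxygen O2. In the product `N[C:3](=O)[O:2][C:1]#[CH:8]` the same carbamoyl group is attached to O2. The group therefore travels from one end of the three-atom chain to the other: C3-O2 forms and C3-C8 breaks. The chain itself is redrawn in the same step. C8-C1, a double bond in the reactant, is a triple bond in the product, and C1-O2 drops to a single bond. The amino group and the carbonyl oxygen on C3 keep their places throughout, and C8 keeps its hydrogen.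

The saddle point and the minima on both sides of it were optimised at B3LYP-D3(BJ)/def2-SVP in the gas phase; every other level enters as a single point on those geometries. Two things are open. How high does the saddle point of this migration lie above the ketene? And by how much does the answer differ once the energy is evaluated anew at the other levels? One convention comes beforehand: unless something else is named, an energy here is an electronic energy at B3LYP-D3(BJ)/def2-SVP in the gas phase, and a barrier is counted from the minimum at the reactant end of the path.

As for the height, on the geometries optimised at B3LYP-D3(BJ)/def2-SVP, the saddle point's and those of the minima on both sides, the barrier in electronic energy above the minimum at the reactant end of the path in the gas phase comes to 85.6 kcal/mol at B3LYP-D3(BJ)/def2-SVP, 85.9 kcal/mol at B3LYP/def2-SVP and 83.8 kcal/mol at M06-2X/def2-TZVP.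

The energy change of the whole step is the next quantity. At the level of the geometries the calculation finds a reaction energy of 38.0 kcal/mol in electronic energy between the minima at the two ends of the path at B3LYP-D3(BJ)/def2-SVP in the gas phase. The single points yield a reaction energy of 37.6 kcal/mol in electronic energy between the minima at the two ends of the path at B3LYP/def2-SVP//B3LYP-D3(BJ)/def2-SVP in the gas phase. The third value is a reaction energy of 33.5 kcal/mol in electronic energy between the minima at the two ends of the path at M06-2X/def2-TZVP//B3LYP-D3(BJ)/def2-SVP in the gas phase.

There remain the shifts of the barrier against the level of the geometries, in the same order of levels. Going from B3LYP-D3(BJ)/def2-SVP to B3LYP/def2-SVP//B3LYP-D3(BJ)/def2-SVP, in electronic energy in the gas phase, moves the barrier, counted from the minimum at the reactant end of the path, by 0.3 kcal/mol, which counts as about the same. Going from B3LYP-D3(BJ)/def2-SVP to M06-2X/def2-TZVP//B3LYP-D3(BJ)/def2-SVP, in electronic energy in the gas phase, lowers the barrier, counted from the minimum at the reactant end of the path, by 1.7 kcal/mol.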